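The step is drawn as `CS[C:1](=[S:8])[O:7][C:4](C)(CCC#N)[CH3:9]>>CS[C:1]([SH:8])=[O:7].C[C:4](CCC#N)=[CH2:9]`. As drawn, from left to right, this step is a Chugaev elimination. On the left stands one molecule. Its carbon C1 carries three groups: a methylsulfanyl group, the doubly bonded sulfur S8 and the oxygen O7. O7 links C1 to C4, which bears no hydrogen. The three other substituents on C4 are a methyl group, another methyl group whose carbon is labelled C9, and a two-carbon chain ending in a cyano group. H9 is one of the three hydrogens on C9. On the right stand two molecules. One is small: C1 bears the methylsulfanyl group, a double bond to O7 and the sulfur S8, which carries the former H9. The other is an alkene with C9 as its methylene end and with C4 bearing the methyl group and the chain with the cyano group. One new bond appears, H9-S8. Two bonds are gone: C9-H9, as H9 passes from C9 to S8, and C4-O7, whose loss parts the two product molecules. C4-C9 rises to a double bond, C1-O7 rises to a double bond, and C1-S8 drops to a single bond. S8, C1, O7, C4, C9 and H9 make up the ring of six atoms at the transition state. The geometries come from B3LYP-D3(BJ)/def2-SVP and stay the same at both levels; all energies are electronic energies in the gas phase; reaction energies are differences between the separate, relaxed molecules of the two sides. The reaction energy of this step is 15.8 kcal/mol at B3LYP-D3(BJ)/def2-SVP, 12.7 kcal/mol at ωB97M-V/def2-TZVP; the shift is -3.1 kcal/mol. In this class, with 224 steps counted, the median shift is -2.2 kcal/mol, with eight of ten between -3.4 kcal/mol and -0.6 kcal/mol; this step, one of those counted, lies inside that span. As to a further step of the class, the estimate of the reaction energy at ωB97M-V/def2-TZVP is the value at B3LYP-D3(BJ)/def2-SVP less 2.2 kcal/mol, allowing 1.6 kcal/mol (how far that span reaches from its median); it is the shift's spread that the margin measures: how near either level comes to the true value is another matter; 1.6 kcal/mol of margin on a median of 2.2 kcal/mol is more than half: what carries to a further step is the direction of the shift more than its size. For this step the rule yields 15.8 kcal/mol less 2.2 kcal/mol, that is 13.6 kcal/mol, against 12.7 kcal/mol at ωB97M-V/def2-TZVP; the two values lie 0.9 kcal/mol apart, inside the margin; without the median shift the two values lie 3.1 kcal/mol apart.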